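Which end of the diene ends up bonded to the nitrogen, and what goes with the barrier when we set all the ways of joining these two molecules side by side?

Let us draw the partners on the board. The diene is `Br[C:9]([CH:6]=[CH2:5])=[CH2:2]`: the bromine stands on C9, C9 carries C2 as a methylene end, and C6 is joined to C5, the second methylene end. Its partner is `COC(OC)/[CH:4]=[N:8]/C`, with the dimethoxymethyl group on C4, a methyl group on N8 and a double bond between those two atoms.

Two new bonds have to form, one to C4 and one to N8, and the two ends of the diene can be paired with them in two ways. One pairing, the meta one, is `Br[C:9]([CH:6]=[CH2:5])=[CH2:2].COC(OC)/[CH:4]=[N:8]/C>>COC(OC)[C@H:4]1[CH2:2][C:9](Br)=[CH:6][CH2:5][N:8]1C`: C2-C4 forms, C5-N8 forms, and the ring of the product runs N8, C4, C2, C9, C6, C5. The other pairing, the para one, is `Br[C:9]([CH:6]=[CH2:5])=[CH2:2].COC(OC)/[CH:4]=[N:8]/C>>COC(OC)[C@H:4]1[CH2:5][CH:6]=[C:9](Br)[CH2:2][N:8]1C`: C5-C4 forms, C2-N8 forms, and the ring runs N8, C4, C5, C6, C9, C2. Both rings have six atoms. In both, C4-N8, C2-C9 and C5-C6 drop to single bonds and C9-C6 rises to a double bond. Each pairing comes as an endo and an exo path. That makes four paths from the same two molecules, by name endo meta, exo para, exo meta and endo para.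

Let us give each path its own column on the board and ask the same things of each. How long are the two forming bonds at the transition state? How high is the barrier? And once all four columns are filled, what goes with the barrier?

Two conventions come before we fill them. By bond order is meant the Wiberg bond order in the IAO basis, by charge the IAO charge, at B3LYP-D3(BJ)/def2-SVP. Unless something else is named, barriers are counted from the separated molecules and given in electronic energy, in the gas phase, at ωB97M-V/def2-TZVP//B3LYP-D3(BJ)/def2-SVP.

We start with the endo meta path, where the optimised structure has C2-C4 at 2.20 Å and C5-N8 at 2.09 Å at the transition state of the endo meta path. How do the two bonds stand against each other here? At the transition state of the endo meta path, C5-N8 and C2-C4 are about equally far along. In the calculation this column ends with a barrier on the endo meta path of 23.1 kcal/mol in electronic energy above the separated molecules at ωB97M-V/def2-TZVP//B3LYP-D3(BJ)/def2-SVP in the gas phase.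

Next we take the exo para path, which shows C5-C4 at 2.40 Å and C2-N8 at 1.96 Å at the transition state of the exo para path. And the two bonds against each other? C2-N8 is further along than C5-C4 at the transition state of the exo para path. Under this column we write a barrier on the exo para path of 22.1 kcal/mol in electronic energy above the separated molecules at ωB97M-V/def2-TZVP//B3LYP-D3(BJ)/def2-SVP in the gas phase.

Now we turn to the exo meta path, with C2-C4 at 2.35 Å and C5-N8 at 2.00 Å at the transition state of the exo meta path. Its column closes on a barrier on the exo meta path of 20.7 kcal/mol in electronic energy above the separated molecules at ωB97M-V/def2-TZVP//B3LYP-D3(BJ)/def2-SVP in the gas phase.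

The fourth column is the endo para path, with C5-C4 at 2.18 Å and C2-N8 at 2.09 Å at the transition state of the endo para path. Once more we ask how the two bonds stand. At the transition state of the endo para path, C2-N8 and C5-C4 are about equally far along. Here the calculation has a barrier on the endo para path of 24.0 kcal/mol in electronic energy above the separated molecules at ωB97M-V/def2-TZVP//B3LYP-D3(BJ)/def2-SVP in the gas phase.

Where along the reaction do these four saddle points stand? The transition state is early in all four paths.

With the columns full, we can read across them. The lowest barrier in electronic energy above the separated molecules at ωB97M-V/def2-TZVP//B3LYP-D3(BJ)/def2-SVP in the gas phase in the series is 20.7 kcal/mol, on the exo meta path. Setting the two exo paths next to each other, the exo meta path is favoured over the exo para path, of the paths computed. In numbers, going from the exo meta path to the exo para path raises the barrier in electronic energy above the separated molecules at ωB97M-V/def2-TZVP//B3LYP-D3(BJ)/def2-SVP in the gas phase by 1.4 kcal/mol, from 20.7 kcal/mol to 22.1 kcal/mol. Inside the meta pair, the barrier in electronic energy above the separated molecules at ωB97M-V/def2-TZVP//B3LYP-D3(BJ)/def2-SVP in the gas phase on the endo meta path, 23.1 kcal/mol, is higher than that on the exo meta path, 20.7 kcal/mol. Inside the para pair, the barrier in electronic energy above the separated molecules at ωB97M-V/def2-TZVP//B3LYP-D3(BJ)/def2-SVP in the gas phase on the exo para path, 22.1 kcal/mol, is lower than that on the endo para path, 24.0 kcal/mol. As for the two endo paths, the barrier in electronic energy above the separated molecules at ωB97M-V/def2-TZVP//B3LYP-D3(BJ)/def2-SVP in the gas phase on the endo meta path, 23.1 kcal/mol, and that on the endo para path, 24.0 kcal/mol, are about the same.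

What about the reaction as a whole, from the two molecules to the ring? In rising order of the reaction energy in electronic energy between the separate, relaxed molecules of the two sides at ωB97M-V/def2-TZVP//B3LYP-D3(BJ)/def2-SVP in the gas phase: the exo para path, -38.1 kcal/mol; the endo para path, -35.8 kcal/mol, and the endo meta path, -35.6 kcal/mol, and the exo meta path, -35.6 kcal/mol, about the same.

Now we return to the old double bond at the transition state, atom by atom, beginning with the carbon. In rising order of the charge on C4 at the transition state: the exo para path, -0.03 e, and the exo meta path, -0.02 e, about the same; the endo meta path, 0.01 e, and the endo para path, 0.01 e, about the same. Does that charge go along with the barrier?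

Among the four paths, in every pair that differs in both, the lower barrier in electronic energy above the separated molecules at ωB97M-V/def2-TZVP//B3LYP-D3(BJ)/def2-SVP in the gas phase goes with the more negative charge on C4 at the transition state; in one further pair the barrier differs though that charge does not.

Nitrogen comes next, at the same point of the path: in rising order of the charge on N8 at the transition state: the endo meta path, -0.27 e, and the endo para path, -0.26 e, about the same; the exo meta path, -0.22 e, and the exo para path, -0.21 e, about the same. Does the charge on N8 go along with the barrier?

Among the four paths, in every pair that differs in both, the lower barrier in electronic energy above the separated molecules at ωB97M-V/def2-TZVP//B3LYP-D3(BJ)/def2-SVP in the gas phase goes with the less negative charge on N8 at the transition state; in one further pair the barrier differs though that charge does not.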